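What exactly changes in this step, and what does its barrier come to?

Start with the groups on and next to the reacting atoms, as drawn in `Cc1cccc[c:7]1[O:8]/[C:4](C)=[N:1]/C>>Cc1cccc[c:7]1[N:1](C)[C:4](C)=[O:8]`. The step drawn here, read from left to right, is a Chapman rearrangement.

Take the left side atom by atom. C4 carries a methyl group, a double bond to N1 and a single bond to O8. N1 has that double bond and a methyl group of its own. O8 links C4 to C7, so the reactant is an aryl imidate. C7 is a carbon of a benzene ring, and it has its two ring neighbours and O8 and bears no hydrogen. One of those ring neighbours carries a third methyl group, and the other bears a hydrogen.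

Both sides hold the same atoms, one molecule on each side, so reactant and product are isomers. Four bonds change, all among C4, N1, O8 and C7. In the reactant, C7 and N1 are linked only through O8 and C4. The bond C7-N1 forms, and C7-O8 breaks. O8-C4 rises to a double bond, and C4-N1 drops to a single bond.

The product is an amide. New in it are the bond from the ring to nitrogen and the carbon-oxygen double bond. N1 now bears C4, C7 and its methyl group, C7 bears N1 in the ring, and O8 bears C4 alone. The benzene ring has six carbons on both sides, and each methyl group stays on the atom that carries it in the reactant.

Geometries from B3LYP-D3(BJ)/def2-SVP; on them electronic energies in the gas phase, barriers from the reactant at its lowest located minimum. The barrier of this step: 45.3 kcal/mol at M06-2X/def2-TZVP; 42.5 kcal/mol at ωB97M-V/def2-TZVP; the move, -2.8 kcal/mol. Of its class 102 steps are computed alike: for them that move has a median of -3.0 kcal/mol, and eight of ten lie between -3.7 kcal/mol and -2.7 kcal/mol: this step lies inside that span. Add the class's median to a barrier at M06-2X/def2-TZVP: in eight of ten or more of these steps the sum lay within 0.7 kcal/mol of the barrier at ωB97M-V/def2-TZVP; on a next step of the class allow for as much. On this step itself 45.3 kcal/mol with the median added gives 42.3 kcal/mol, 0.2 kcal/mol from the 42.5 kcal/mol at ωB97M-V/def2-TZVP: within that allowance.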